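How high is the barrier when the two ring systems of this molecule turn about their joining bond? The drawing to read is `C(/C(=O)/C=[CH:9]/[c:7]1nc2ccc[cH:2][n:10]2[c:4]1-[c:3]1[cH:1]cc(OC)c[c:8]1[O:6]C)=C\c1ccccc1`.

Both geometries and energies were taken from OrbMol v2, a neural network potential.

The moving part is the bond C4-C3, which joins the five-membered ring of the fused bicycle to the methoxy-bearing benzene ring.

The motion is a turn about the bond between two aromatic rings, by way of the flat form.

Around C4-C3, N10 belongs to a fused ring, C7 bears an alkene or imine carbon, C1 bears a hydrogen and C8 bears a methoxy group. Going through the plane brings C7 past C1 and N10 past C8.

The forecaster weighed the neighbours on each side of the bond and judged this passage the milder of the flat arrangements, as it kept the largest groups apart. The vinyl arm and H9 were still expected to press against H1, while the peri hydrogen H2 pushed into O6. That second contact was thought to be partly offset by a weak attraction, with the methoxy methyl able to point away. The forecaster reasoned that the five-membered ring splayed its outer bonds and eased the squeeze compared with a true biaryl of six-membered rings. Bending of bonds and turning of the vinyl arm out of the plane were counted as further relief, at some cost in conjugation with the fused ring. Conjugation between the rings was credited with a little extra stabilisation in the flat form. The forecaster settled on a moderate barrier and a strongly twisted minimum, reckoning that the contacts outweighed the conjugation.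

The calculation then takes over from the forecast.

The potential was fitted to ωB97M-V in def2-TZVPD.

The twist about C4-C3 moves from about 60° through 5° at the top of the barrier to about 60°. The guess of 58° for the twist at the start was about 2° too narrow. At the top of the barrier the dihedral angle C7-C4-C3-C8 comes to 174°.

The contacts come next. At the top of the barrier, where C7 meets C1, H9···H1 is down to 1.89 Å. Where N10 passes C8, the nearest approach is H2···O6 at 1.93 Å.

Bond lengths and angles complete the geometry. The angle C7-C4-C3 is 131° in the starting form, 126° at the top of the barrier and 131° in the final form. C4-C3 is 1.47 Å in the starting form, 1.49 Å at the top of the barrier and 1.47 Å in the final form.

The energies then settle the opening question.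

Numbers mean gas-phase electronic energy, measured from the starting minimum.

The answer is a climb of 19.3 kcal/mol to the saddle point.

The path began from a single starting conformer.

For the barrier the forecast was 8.0 kcal/mol, 11.3 kcal/mol too low. The end minus the start is 0.0 kcal/mol, too little to call one the lower.

Only this passage was computed, not the one that brings C7 past C8.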